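How does this step run, and how high is its barrier: `F[C:6]F.C[Si](C)(C)[C:2]1=[CH:5]CCC1>>C[Si](C)(C)[C@:2]12CCC[C@H:5]1[C:6]2(F)F`?

Start with the bonds that change. C6-C2 forms and C6-C5 forms, and C2-C5 drops to a single bond. Nothing is drawn as breaking. The step drawn here, read from left to right, is an addition of a singlet carbene to an alkene (cyclopropanation). Partner A is `F[C:6]F`, which bears C6, and partner B is `C[Si](C)(C)[C:2]1=[CH:5]CCC1`, which bears C2 and C5.

Now look at what sits on the reacting atoms. C6 carries two fluorine atoms and nothing else. C2 carries the trimethylsilyl group, C5 carries a hydrogen, and each is also tied to one ring carbon. The alkene sits in a five-membered ring, and the product keeps that ring and gains a three-membered ring fused to it. The two ends of the double bond therefore carry different groups. That leaves several open questions. Does partner A stand at equal distance from C2 and C5 at the transition state? Does an intermediate interrupt the path? Which partner gives electrons, and what does bending each one into shape cost?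

Take the geometry. The optimised structure has C6-C2 at 2.53 Å and C6-C5 at 1.95 Å at the transition state. The product has a C6-C2 distance of 1.49 Å at the product end of the path and a C6-C5 distance of 1.48 Å. The saddle point carries a single imaginary frequency of 368i cm-1. In that motion, C6-C2 makes up 23% of the stretching of the two forming bonds in the imaginary mode, and C6-C5 makes up 77% of the stretching of the two forming bonds in the imaginary mode.

Bond orders give a second view of the same structure, and here by bond order is meant the Wiberg bond order in the IAO basis, by charge the IAO charge, at B3LYP-D3(BJ)/def2-SVP. How far has each forming bond come by this point, and what has happened to C2-C5? The structure holds a C6-C2 bond order of 0.36 at the transition state and a C6-C5 bond order of 0.46, beside a C2-C5 bond order of 1.44. In terms of progress, C6-C2 has covered 34% of the way to its product bond order, and C6-C5 has covered 45% of the way to its product bond order. Where between reactant and product does this structure lie? The two forming bonds have made 40% of their change in bond order on average, and this is an early transition state. As for an intermediate, along the path the bonds change in one stage.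

Now the electrons. Which way does charge move between the partners? Partner B has given up 0.19 e of charge at the transition state, and partner A has taken up 0.19 e of charge at the transition state. Among the frontier orbitals, the gap from the HOMO of partner B to the LUMO of partner A at B3LYP-D3(BJ)/def2-SVP, 4.1 eV, is smaller than the gap from the HOMO of partner A to the LUMO of partner B at B3LYP-D3(BJ)/def2-SVP, 8.4 eV.

How high is the climb to this structure? Before any energy, one convention: the level is ωB97M-V/def2-TZVP//B3LYP-D3(BJ)/def2-SVP in the gas phase, the energies are given in electronic energy and a barrier is counted from the separated molecules, unless something else is named. The calculation gives a barrier that comes to 7.1 kcal/mol above the separated molecules, in electronic energy at ωB97M-V/def2-TZVP//B3LYP-D3(BJ)/def2-SVP in the gas phase. What does bending each partner into shape cost? The electronic distortion energy of partner B at B3LYP-D3(BJ)/def2-SVP in the gas phase, 5.5 kcal/mol, is larger than that of partner A, 1.6 kcal/mol. The bent partners then meet with an electronic interaction energy of -9.3 kcal/mol between the two distorted partners at the transition state at B3LYP-D3(BJ)/def2-SVP in the gas phase.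

Where does the step end? The path closes with a reaction energy that comes to -52.1 kcal/mol between the separate, relaxed molecules of the two sides, in electronic energy at ωB97M-V/def2-TZVP//B3LYP-D3(BJ)/def2-SVP in the gas phase.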